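Let us put the step on the board, `C=C[N:4]=[N+:6]=[N-:9].C[C:2](C1CCCC1)=[CH2:5]>>C=C[N:4]1[N:6]=[N:9][CH2:5][C@:2]1(C)C1CCCC1`, and name the bonds that have to be made: N4-C2 and N9-C5. We read the drawing slowly. N4 is the azide nitrogen that carries the vinyl group, and it bonds to C2, the alkene carbon bearing the methyl and the cyclopentyl group. N9, the terminal azide nitrogen, bonds to the methylene end C5. C2-C5 drops to a single bond. N4-N6 drops to a single bond. The atoms N4, N6, N9, C5 and C2 end up in a ring of five atoms.

As drawn, from left to right, this step is a 1,3-dipolar cycloaddition of an azide to an alkene.

So what do we mean when we say "the barrier" of this step? There is one saddle point, and we have several things to ask about it. How high does it stand? Above what do we count it? And what becomes of the number when the structures stay put and the energy comes from another level?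

One line goes on the board ahead of any energy: the setting, unless another is named: electronic energy, ωB97M-V/def2-TZVP//B3LYP-D3(BJ)/def2-SVP, the gas phase, with a barrier measured from the separated molecules. The calculation gives the saddle point a barrier of 19.1 kcal/mol at ωB97M-V/def2-TZVP//B3LYP-D3(BJ)/def2-SVP in the gas phase, in electronic energy, above the separated molecules.

Now the zero. The two molecules also form a complex, and that minimum at the reactant end of the path is a starting point of its own. The same saddle point carries a barrier of 22.7 kcal/mol at ωB97M-V/def2-TZVP//B3LYP-D3(BJ)/def2-SVP in the gas phase, in electronic energy, above the complex of the two partners. How far apart do the two zeros lie at the level that produced the geometries? Counted from the complex of the two partners the barrier in electronic energy at B3LYP-D3(BJ)/def2-SVP in the gas phase is 4.9 kcal/mol higher than counted from the separated molecules. The depth of the complex is no sharp number here: in a double-zeta basis close partners borrow each other's basis functions, and that lowers both the complex and the transition state by a few kcal/mol against the separated molecules.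

We turn to our third question and go back to the separated molecules as the zero. What does each level make of the same geometries? Keeping the structures of the saddle point and of the minima on both sides as B3LYP-D3(BJ)/def2-SVP gave them, the barrier in electronic energy above the separated molecules in the gas phase is 12.1 kcal/mol at B3LYP-D3(BJ)/def2-SVP, 18.1 kcal/mol at M06-2X/6-311+G(d,p), 21.8 kcal/mol at M06-2X/def2-TZVP, 15.9 kcal/mol at PBE0-D3(BJ)/def2-TZVP and 19.1 kcal/mol at ωB97M-V/def2-TZVP.

Let us take the shifts one at a time, each against the level that produced the structures. To begin with, from B3LYP-D3(BJ)/def2-SVP to M06-2X/6-311+G(d,p)//B3LYP-D3(BJ)/def2-SVP the barrier, counted from the separated molecules, rises by 6.0 kcal/mol; both barriers are in electronic energy in the gas phase. Next, from B3LYP-D3(BJ)/def2-SVP to M06-2X/def2-TZVP//B3LYP-D3(BJ)/def2-SVP the barrier, counted from the separated molecules, rises by 9.7 kcal/mol; both barriers are in electronic energy in the gas phase. And for the last of the three, from B3LYP-D3(BJ)/def2-SVP to PBE0-D3(BJ)/def2-TZVP//B3LYP-D3(BJ)/def2-SVP the barrier, counted from the separated molecules, rises by 3.8 kcal/mol; both barriers are in electronic energy in the gas phase.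

Where does the step lead? It leads to `C=CN1N=NC[C@]1(C)C1CCCC1`, the ring we read off the drawing. The step shows a reaction energy of -24.4 kcal/mol at B3LYP-D3(BJ)/def2-SVP in the gas phase, in electronic energy, between the minima at the two ends of the path. The path ends with a reaction energy of -28.5 kcal/mol at ωB97M-V/def2-TZVP//B3LYP-D3(BJ)/def2-SVP in the gas phase, in electronic energy, between the minima at the two ends of the path.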